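In the reaction as drawn, `COC/[N:4]=[C:7](\C)[O:9][C:1](C)=O>>COC[N:4]([C:7](C)=[O:9])[C:1](C)=O`, N4 bears a methoxymethyl group through its methylene carbon, C7 bears a methyl group, and O9 bears an acetyl group whose carbonyl carbon is C1.

As drawn, from left to right, this step is a Mumm rearrangement.

The reactant is an open-chain molecule in which N4 is doubly bonded to C7 and the oxygen atom O9 bridges C7 and C1. It holds one carbon-nitrogen double bond, at C7, and one carbonyl group, at C1. Its atoms N4, C7, O9 and C1 form a chain of four, and the new bond joins the two ends of that chain. The product is an imide, an open-chain molecule with two acetyl groups on one nitrogen atom, N4: one contains C7, the other C1. It holds two carbonyl groups and no carbon-nitrogen double bond. New on the product side is the N4-C1 bond. Gone from it is the O9-C1 bond. C7-O9 rises to a double bond, which makes O9 a carbonyl oxygen, and C7-N4 drops to a single bond. Both sides consist of one neutral molecule with the same atoms, so the two structures are isomers, and neither contains a ring or a formal charge.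

The class is one in which one molecule becomes another; the level is B3LYP-D3(BJ)/def2-SVP in the gas phase, for geometries and harmonic frequencies too; a reaction energy here is the product side's energy less the reactant side's, taken between the reactant and the product, each at its lowest located minimum. This step has an electronic reaction energy of -20.4 kcal/mol; with zero-point energy it stands at -19.2 kcal/mol: a correction of +1.2 kcal/mol. Every vibration keeps some energy even at absolute zero, its zero-point energy; no molecule is gained or lost here, so the correction reflects stiffer or softer vibrations, not more or fewer of them. Class aside, over 14,077 computed steps in which one molecule becomes another, none larger than 26 non-hydrogen atoms, 0.0 kcal/mol is the median correction, and from -0.9 kcal/mol to +1.8 kcal/mol lie four in five; where no class is known, nothing is added to the electronic reaction energy; keep a margin of 1.8 kcal/mol. Counting this class alone, 147 steps give a median correction of +0.9 kcal/mol, four in five between +0.4 kcal/mol and +1.1 kcal/mol; the step told here stands over that range. Knowing the class sharpens the estimate: add 0.9 kcal/mol to the electronic reaction energy of a further step to reach the one with zero-point energy, margin 0.5 kcal/mol, that range's farthest reach from its median; what the margin covers is the correction's spread, not the error of a reaction energy. Here the rule by the count of molecules leaves -20.4 kcal/mol as it stands, and the calculation gives -19.2 kcal/mol: a gap of 1.2 kcal/mol, inside that rule's margin of 1.8 kcal/mol. With the class known, -20.4 kcal/mol plus 0.9 kcal/mol comes to -19.5 kcal/mol, which leaves 0.3 kcal/mol to the computed -19.2 kcal/mol, inside the class's margin of 0.5 kcal/mol; the nearer estimate is the class's; since the class's margin is the longer side of the class's range, a step beyond the end nearer the median can still lie inside that margin.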